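`CC(C)/[CH:5]=[S+:7]/[O-:2].C/[CH:4]=[CH:9]/OC(F)(F)F>>CC(C)[C@@H:5]1[S:7][O:2][C@@H:4](C)[C@@H:9]1OC(F)(F)F`

`CC(C)/[CH:5]=[S+:7]/[O-:2].CC/[CH:9]=[CH:4]/C>>CC[C@H:9]1[C@@H:5](C(C)C)[S:7][O:2][C@@H:4]1C`

One class holds both reactions shown: taken from left to right as drawn, either one is a 1,3-dipolar cycloaddition of a sulfine (a thiocarbonyl oxide) to an alkene.

The single change between the two structures is the group on C9: the trifluoromethoxy member carries a trifluoromethoxy group there, the ethyl member an ethyl group. On the left-hand side of each reaction stand two molecules. One is the same sulfine in both, with C5 doubly bonded to S7, a formal positive charge on S7, a formal negative charge on O2 and an isopropyl group on C5. The other is an alkene with a C4-C9 double bond and a methyl group on C4. On the right-hand side stands one neutral molecule, a five-membered ring of C5, S7, O2, C4 and C9. Its new bonds are C5-C9 and O2-C4, which close the ring. C5-S7 drops to a single bond, and C4-C9 drops to a single bond; the formal charges on S7 and O2 are gone. In the trifluoromethoxy member the group is joined to C9 through its oxygen atom, in the ethyl member through a methylene carbon. On the left-hand side C9 is an alkene carbon; on the right-hand side it is a ring carbon bonded to C4 and C5. On each side the changed group sits directly on an atom whose bonds change.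

Right-hand side less left-hand side, taken between the separate, relaxed molecules of the two sides: that is either member's reaction energy; the reaction energies compared are electronic ones, for the gas phase; structures are not part of the comparison: reactants and products are those optimised at B3LYP-D3(BJ)/def2-SVP for both levels; a difference of 1.0 kcal/mol or less is too close to call; above that, the lower reaction energy is the more negative or less positive one. At B3LYP-D3(BJ)/def2-SVP the reaction energy of the trifluoromethoxy member is -46.2 kcal/mol and that of the ethyl member -43.7 kcal/mol; the two differ by 2.5 kcal/mol, with the trifluoromethoxy member the lower. The reaction energies at B3LYP-D3(BJ)/def2-TZVP are -26.8 kcal/mol (the trifluoromethoxy member) and -25.1 kcal/mol (the ethyl member): the trifluoromethoxy member is lower in reaction energy by 1.7 kcal/mol. On paper, the ethyl member's reaction forwards and the trifluoromethoxy member's backwards add up to an exchange, whose energy is the ethyl member's reaction energy less the trifluoromethoxy member's. On going from B3LYP-D3(BJ)/def2-SVP to B3LYP-D3(BJ)/def2-TZVP the reaction energy of the trifluoromethoxy member shifts by +19.4 kcal/mol, the one of the ethyl member by +18.6 kcal/mol; that takes the difference from +2.5 kcal/mol to +1.7 kcal/mol: a change of 0.8 kcal/mol. For 480 pairs from 376 reactions of the class, a reaction energy shifts by 18.3 kcal/mol in the median, a difference by 0.6 kcal/mol (sizes only); eight in ten differences change by 1.5 kcal/mol at most; a lower member can be named at B3LYP-D3(BJ)/def2-SVP in 374 pairs: at B3LYP-D3(BJ)/def2-TZVP the same member is lower in 329, the other in 2, and the call is too close in 43; that count includes this pair. For a pair of the class that was not counted, the difference at B3LYP-D3(BJ)/def2-SVP serves as the estimate at B3LYP-D3(BJ)/def2-TZVP, to within 1.5 kcal/mol eight times out of ten; the ranking is kept in 329 of 374 ranked pairs; single reaction energies are shifted at least twice as much, 18.3 kcal/mol against 0.6 kcal/mol in the median; the accuracy of either level is not what these counts test. In this pair the difference changes by 0.8 kcal/mol, within the rule's 1.5 kcal/mol; and the trifluoromethoxy member keeps the lower reaction energy from B3LYP-D3(BJ)/def2-SVP to B3LYP-D3(BJ)/def2-TZVP.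

How often such an estimate holds was counted on some computed cases of the class; for further cases it may hold less often.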